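Which bonds change in the step `[H]/N=[C:1]1\[O:8][CH2:9][C@@:7]12CN2>>N=[C:1]=[C:7]1CN1.[O:8]=[CH2:9]`, and what margin belongs on a further step of this class? As drawn, C1 carries an imine group whose nitrogen bears one hydrogen, and its neighbour C7 carries both the carbon and the nitrogen of an aziridine ring. The bonds that change in this step: a carbon-carbon bond breaks, a carbon-oxygen bond breaks, a carbon-carbon single bond becomes a double bond and a carbon-oxygen single bond becomes a double bond; the members of its class, steps that start from one molecule, drawn from two public data sets and recomputed here, share this pattern. For the class it counts which bonds change and which of them share an atom, nothing else in the molecule; no member has more than 9 non-hydrogen atoms. The reactant is a spiro compound: an oxetane ring of four atoms, C1, O8, C9 and C7, shares C7 with the aziridine ring of three atoms. C1 is the imine carbon, bonded to O8 and C7 within the ring. O8 is the ring oxygen and links C1 to C9. C9 is a methylene carbon with two hydrogens, bonded to O8 and C7. C7 is a quaternary carbon, bonded to C1, C9, the aziridine methylene carbon and the aziridine nitrogen. C9-C7 breaks and C1-O8 breaks. C1-C7 rises to a double bond and O8-C9 rises to a double bond. At the saddle point the reacting atoms form a ring of four atoms. One product is formaldehyde, with O8 and C9 as its carbonyl group. The other is a ketenimine: C1 now bears double bonds to nitrogen and to C7, and C7 is an aziridine ring carbon with that exocyclic double bond. The two barriers told here count from the minimum at the reactant end of the path; in this class one molecule passes through the saddle point; all at B3LYP-D3(BJ)/def2-SVP in the gas phase, the geometries and harmonic frequencies too. Vibrations keep half a quantum each even at absolute zero: the zero-point energy; its change on the way to the saddle point goes into the barrier. This step has an electronic barrier of 69.3 kcal/mol; with zero-point energy it stands at 64.8 kcal/mol: a correction of -4.5 kcal/mol. The class is counted over 90 steps: their median correction is -3.1 kcal/mol, and four in five of them fall between -4.0 kcal/mol and -2.4 kcal/mol; the step told here lies under that range. With only the electronic barrier of a further step in hand: take off 3.1 kcal/mol, keep 0.9 kcal/mol as margin; at least four of five counted steps lay inside. Tried on this step: 69.3 kcal/mol with 3.1 kcal/mol taken off comes to 66.2 kcal/mol; the calculation gives 64.8 kcal/mol: 1.4 kcal/mol off, outside the margin.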